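`Fc1c(F)c(F)c([C:6]2=[CH:2][CH2:8][CH2:4]2)c(F)c1F`

Start with the groups on the reacting carbons: a pentafluorophenyl group stands on C6, and C2, C8 and C4 carry hydrogen alone: `Fc1c(F)c(F)c([C:6]2=[CH:2][CH2:8][CH2:4]2)c(F)c1F>>Fc1c(F)c(F)c([C:6]([CH:2]=[CH2:8])=[CH2:4])c(F)c1F`. The step drawn here, read from left to right, is an electrocyclic ring opening of a cyclobutene.

The reactant has one four-membered carbon ring, made up of C6, C2, C8 and C4. C6 and C2 are the two alkene carbons of that ring, joined by its double bond. C6 carries the aryl group and has no hydrogen, while C2 carries one hydrogen. C8 and C4 are the two saturated ring carbons, each a methylene with two hydrogens. C8 is bonded to C2, C4 is bonded to C6, and C8 and C4 are joined to each other by the single bond opposite the double bond. The aryl group is a benzene ring attached to C6 through one of its carbons, and each of the other five ring carbons bears a fluorine. Two of those fluorines therefore sit on the carbons next to the point of attachment.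

Reactant and product are isomers, and the change is confined to the four labelled carbons. C8-C4 breaks, and that opens the ring. C2-C6 drops to a single bond. C8-C2 rises to a double bond, and C6-C4 rises to a double bond. The product is an open chain of four carbons, a diene, with C4 and C8 as its two methylene ends and the aryl group on C6.

Gas phase, electronic energies, barriers from the reactant at its lowest located minimum; the geometries come from B3LYP-D3(BJ)/def2-SVP. 37.7 kcal/mol at B3LYP/def2-SVP, 36.9 kcal/mol at B3LYP-D3(BJ)/def2-SVP: this step's barrier moves by -0.8 kcal/mol between the two. Of its class 208 steps are computed alike: for them that move has a median of -0.7 kcal/mol, and eight of ten lie between -1.0 kcal/mol and +0.1 kcal/mol: this step lies inside that span. Add the class's median to a barrier at B3LYP/def2-SVP: in eight of ten or more of these steps the sum lay within 0.8 kcal/mol of the barrier at B3LYP-D3(BJ)/def2-SVP; on a next step of the class allow for as much. For this step too the sum came within the allowance: 37.0 kcal/mol, 0.1 kcal/mol from its barrier at B3LYP-D3(BJ)/def2-SVP.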